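Let us start with what is drawn, `C=[C:6](C/[N:8]=[CH:3]/N)[N:4](C)C`. C6 is an alkene carbon: it bears a terminal methylene group, the dimethylamino nitrogen N4, and a methylene bridge that leads on to N8. N8 is doubly bonded to C3, and C3 bears a hydrogen and a primary amino group. On the product side we have `C=[C:6]1C[N:8]1[CH:3](N)[N:4](C)C`. There C6 still bears its exocyclic methylene group, and it now sits in a three-membered ring with the bridging methylene carbon and N8. The dimethylamino group has moved over to C3.

We list the changes bond by bond. N4-C6 breaks. N4-C3 forms. C6-N8 forms, and C3-N8 drops to a single bond. At the saddle point the reacting atoms C6, N4, C3 and N8 form a ring of four atoms.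

The saddle point and the minima on both sides of it were optimised at B3LYP-D3(BJ)/def2-SVP; every other level we look at is a single point on those geometries. What is open, then? How high is the barrier for moving an amino group across while a small ring closes? How does the product end stand against the reactant end? And what does each of the other levels make of this same saddle point?

Before any energy goes on the board, our convention: unless something else is named, an energy here is an electronic energy at B3LYP-D3(BJ)/def2-SVP in the gas phase, and a barrier is counted from the minimum at the reactant end of the path.

For the climb, the calculation gives an 80.6 kcal/mol barrier in electronic energy above the minimum at the reactant end of the path at B3LYP-D3(BJ)/def2-SVP in the gas phase. For the two ends of the path, we get a reaction energy in electronic energy between the minima at the two ends of the path at B3LYP-D3(BJ)/def2-SVP in the gas phase that comes to 32.3 kcal/mol.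

Now we take the sibling level by name. Its single points yield an 83.1 kcal/mol barrier in electronic energy above the minimum at the reactant end of the path at B3LYP/def2-SVP//B3LYP-D3(BJ)/def2-SVP in the gas phase. Against the geometry's own level, in electronic energy in the gas phase, the change from B3LYP-D3(BJ)/def2-SVP to B3LYP/def2-SVP//B3LYP-D3(BJ)/def2-SVP raises the barrier, counted from the minimum at the reactant end of the path, by 2.5 kcal/mol. The two ends come out with a reaction energy in electronic energy between the minima at the two ends of the path at B3LYP/def2-SVP//B3LYP-D3(BJ)/def2-SVP in the gas phase that comes to 33.0 kcal/mol.

Then the third level. Here we find a 77.1 kcal/mol barrier in electronic energy above the minimum at the reactant end of the path at ωB97M-V/def2-TZVP//B3LYP-D3(BJ)/def2-SVP in the gas phase, and for the ends a reaction energy in electronic energy between the minima at the two ends of the path at ωB97M-V/def2-TZVP//B3LYP-D3(BJ)/def2-SVP in the gas phase that comes to 30.1 kcal/mol. As for the shift, in electronic energy in the gas phase, the change from B3LYP-D3(BJ)/def2-SVP to ωB97M-V/def2-TZVP//B3LYP-D3(BJ)/def2-SVP lowers the barrier, counted from the minimum at the reactant end of the path, by 3.5 kcal/mol.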